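Bonds to make and break in `C1CC1/[CH:8]=[CH:9]/COC/[CH:7]=[CH:1]/[CH:6]=[CH2:3]>>C1CC1[C@H:8]1[CH2:3][CH:6]=[CH:1][C@H:7]2COC[C@@H:9]21`: C3-C8 and C7-C9 are the new ones, and no bond is cut outright. The rest is a reshuffle of double bonds: C3-C6 drops to a single bond, C1-C7 drops to a single bond, C8-C9 drops to a single bond, and C6-C1 rises to a double bond.

Now read the reactant, `[CH2:3]=[CH:6]/[CH:1]=[CH:7]/COC/[CH:9]=[CH:8]/C1CC1`, atom by atom. C3 is a methylene end, doubly bonded to C6. C6 is singly bonded to C1, and C1 is doubly bonded to C7. Those four carbons are the diene. C7 carries a methylene group, which leads through an ether oxygen to a second methylene group, and that one stands on C9. C9 is doubly bonded to C8, and C8 bears the cyclopropyl group. One chain therefore holds both the diene and the alkene, with a three-atom tether between C7 and C9. Note to self: this is an intramolecular Diels-Alder reaction.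

Then the product, `[CH:6]1=[CH:1][C@H:7]2COC[C@@H:9]2[C@@H:8](C2CC2)[CH2:3]1`. It has a six-membered carbocycle fused to a five-membered ring that contains the oxygen. Walking round the carbocycle from C3 gives C6, C1, C7, C9, C8 and back to C3. The oxygen ring runs from C7 through a methylene group, the oxygen and the second methylene group to C9. The shared bond is C7-C9. C6-C1 is now the one double bond in the molecule, and C3 is a ring methylene carbon. The cyclopropyl group stays on C8 with its own ring intact. C7, C8 and C9 are the three stereocentres as drawn.

Energies are electronic, at B3LYP-D3(BJ)/def2-SVP; the barrier is counted from the minimum at the reactant end of the path; each number in a solvent rests on single points at the gas-phase geometries and is set against the gas phase; 0.5 kcal/mol or less counts as about the same. The calculation finds a barrier of 21.2 kcal/mol in the gas phase for this step. C8 and C9 each carry one hydrogen in the reactant and keep it in the product. In the conductor-like model acetonitrile raises the barrier by 0.4 kcal/mol and toluene raises it by 0.2 kcal/mol: both count as about the same as in the gas phase. The ether oxygen keeps both of its bonds to the tether's methylene groups in this step. In SMD acetonitrile raises the barrier by 0.2 kcal/mol and toluene raises it by 0.2 kcal/mol: both count as about the same as in the gas phase. The conductor-like model and SMD lie within 0.5 kcal/mol of each other in the barrier, for each solvent. By charge is meant the IAO charge. The labelled atoms are the six carbons C1, C3, C6, C7, C8 and C9, the four of the diene and the two of the alkene: at them C3-C8 and C7-C9 form, C3-C6, C1-C7 and C8-C9 each drop to a single bond, and C6-C1 rises to a double bond. Signs aside, the labelled atoms bear about as much charge at the transition state as at the reactant end of the path. Take 100 steps computed alike whose labelled atoms bear about as much charge, signs aside, at the transition state: acetonitrile in the conductor-like model lowers the barrier in 48 of them, leaves it about the same in 35 and raises it in 17; this step is among the 35 with about the same barrier; in SMD acetonitrile leaves this step's barrier about the same.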